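Read the drawn reaction with me before we say anything about it: `c1c2c([C@@H]([N:1]3CCCC3)[C@H](O)C(C)(C)O2)cc(C#N)c1.c1cc(ccc1F)[CH2:2][Br:9]>>c1cc2OC([C@H]([C@H]([N+:1]3(CCCC3)[CH2:2]c3ccc(cc3)F)c2cc1C#N)O)(C)C.[Br-:9]`. What happens here is an SN2 attack on an alkyl halide by a tertiary amine.

The forecaster thought of charge at once: two neutral partners should give a cation and an anion. What would that do to the saddle point? The forecaster reasoned that such a separation of charge should make the saddle point costly. Now look at C2, as the forecaster did. It judged that the benzylic position should help. It reasoned that the aryl ring should conjugate with C2 at the saddle point, and it thought the carbon-bromine bond should be weak. The barrier should therefore fall below that of a simple alkyl bromide. And what would N1 bring to the balance? The forecaster pictured N1 as hemmed in, with an aromatic hydrogen on one flank and the carbinol carbon on the other. That pressure should raise the barrier, and it should keep the forming bond from getting very short. The forecaster weighed these pulls against each other and guessed a value for the barrier. It expected C2-Br9 to stretch well beyond its normal length at the saddle point. It reasoned that N1-C2 should stay fairly open there, given the neighbours of N1.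

Now you can turn to the calculation. Both energies and geometries were produced by a neural network potential, OrbMol v2. Gas-phase electronic energy is meant, measured from the complex of both partners, where nothing else is named.

So how high is the climb? The computation yields a barrier of 29.5 kcal/mol. The blind forecast of 21.0 kcal/mol for the barrier was 8.5 kcal/mol too low. The path was followed from a single initial conformer.

What does the saddle point look like? For the angle at C2, the optimised structure shows N1-C2-Br9 at 150° at the transition state. GFN2-xTB supplied the Wiberg bond orders and the charges. There you read a bond order of 0.29 for N1-C2 in the transition structure and a bond order of 0.48 for C2-Br9.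

Now for the distances, one bond at a time. Take C2-Br9, the bond that breaks. You find a C2-Br9 distance of 1.98 Å in the path's first minimum, and beside it a C2-Br9 distance of 2.58 Å at the saddle point. The forecast of 2.50 Å for C2-Br9 lay 0.08 Å too short.

And the other bond? N1-C2 is the bond that forms. Here you have N1-C2 at 1.54 Å in the path's last minimum, and next to it an N1-C2 distance of 2.11 Å at the transition state. The guess of 2.08 Å for N1-C2 came out 0.03 Å too short. The potential approximates ωB97M-V in def2-TZVPD.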